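Exam question: for the step `c1coc([C@H:6]([F:5])[CH2:1][SiH3:9])n1>>[F:5][SiH3:9].c1coc([CH:6]=[CH2:1])n1`, how high is the barrier, how long are the two breaking bonds at the transition state, and where on the path does that transition state lie?

On seeing these structures the forecaster pictured the silyl group on C1 and the fluorine on C6 leaving in one passage with no intermediate. As drawn, from left to right, this step is a four-centre beta-elimination of a 2-substituted ethylsilane. The drawing fixes the atoms involved: Si9 is bonded to C1, F5 is bonded to C6, and C6 also bears the oxazolyl ring. Si9-F5 forms, Si9-C1 and C6-F5 break, and C1-C6 rises to a double bond.

For the barrier, the forecaster reasoned that the oxazolyl ring would spread the partial positive charge building at C6 as fluorine departed. It expected the ring nitrogen to limit that help. The forecaster argued that the cyclic passage through Si9, C1, C6 and F5 would outweigh it. It reasoned that the silyl group would have to eclipse the fluorine on the neighbouring carbon, and that this would add to the cost.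

For the lengths, the forecaster expected C6-F5 to stretch strongly because the silyl group on C1 would feed electron density into that bond. It expected Si9-C1 to stretch less in relative terms because a silicon-carbon bond would be long and soft. Silicon should also stay partly bonded to both carbon and fluorine.

For the position, the forecaster reasoned that the forming silicon-fluorine bond would pull the saddle point back. It thought that the carbon-fluorine stretch would push the saddle point forward, and it concluded that the transition state should stand in the middle of the path.

Now to the calculation. Unless something else is named, an energy here is a free energy (low modes after Grimme, 1 atm) at ωB97M-V/def2-TZVP on geometries from B3LYP-D3(BJ)/def2-SVP in the gas phase, and a barrier is counted from the minimum at the reactant end of the path. For this step the calculation gives a 29.6 kcal/mol barrier in free energy (low modes after Grimme, 1 atm) above the minimum at the reactant end of the path at ωB97M-V/def2-TZVP//B3LYP-D3(BJ)/def2-SVP in the gas phase. The blind forecast of 33.0 kcal/mol for the barrier in free energy (low modes after Grimme, 1 atm) above the minimum at the reactant end of the path at ωB97M-V/def2-TZVP//B3LYP-D3(BJ)/def2-SVP in the gas phase lies 3.4 kcal/mol over the calculated value.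

The bond to fluorine on carbon comes next. The optimised reactant has C6-F5 at 1.40 Å at the reactant end of the path, and the saddle region has C6-F5 at 1.93 Å at the transition state. The forecast of 1.95 Å for C6-F5 is 0.02 Å longer than the calculated value and counts as a hit.

On the silicon side, the path starts from Si9-C1 at 1.91 Å at the reactant end of the path and reaches Si9-C1 at 2.08 Å at the transition state. The forecast of 2.15 Å for Si9-C1 is 0.07 Å longer than the calculated value and counts as a hit.

The forming bond shows Si9-F5 at 1.90 Å, set against Si9-F5 at 1.64 Å at the product end of the path.

How far has each bond come? By bond order is meant the Wiberg bond order in the IAO basis, by charge the IAO charge, at B3LYP-D3(BJ)/def2-SVP. The structure at the top of the climb carries a bond order of 0.29 for C6-F5 at the transition state, a bond order of 0.57 for Si9-C1 and a bond order of 0.34 for Si9-F5. The carbon-carbon bond stands with a bond order of 1.29 for C1-C6.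

The two atoms of the forming bond start with a charge of -0.32 e on F5 at the reactant end of the path and a charge of 0.63 e on Si9. They arrive at a charge of -0.51 e on F5 at the transition state and a charge of 0.79 e on Si9.

The motion across the top is a single mode: the calculation assigns it a single imaginary frequency of 459i cm-1. Of the stretching of the three forming and breaking bonds in the imaginary mode, C6-F5 makes up 61%. Of the stretching of the three forming and breaking bonds in the imaginary mode, Si9-F5 makes up 23%. Of the stretching of the three forming and breaking bonds in the imaginary mode, Si9-C1 makes up 17%.

The path has a single stage. Along the path C6-F5 changes before Si9-C1. At the transition state, C6-F5 is further along than Si9-C1. C6-F5 has made 66% of its change in bond order at the transition state. Si9-F5 has made 47% of its change in bond order. Si9-C1 has made 37% of its change in bond order. The three forming and breaking bonds have made 50% of their change in bond order on average. The blind forecast that the transition state would be central holds: the saddle point is central.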